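Start with what sits where in `CC[N+:7](=[CH2:3])[O-:5].C[C:1]([N+](=O)[O-])=[CH2:6]>>CC[N:7]1[CH2:3][CH2:6][C@:1](C)([N+](=O)[O-])[O:5]1`. The left partner is a nitrone: N7 carries an ethyl group and a formal plus charge, O5 is bonded to N7 and carries a formal minus charge, and C3 is a bare methylene end, double-bonded to N7. So this three-atom unit has hydrogens alone on its carbon end and its one alkyl group on the central nitrogen. The right partner is a nitroalkene: C6 is a bare methylene end as well, and C1, at the other end of the double bond, carries a methyl group and the nitro group. The nitro group has the same bonds and formal charges on both sides of the arrow.

Now join the ends. The product has C3 bonded to C6 and O5 bonded to C1, so the two methylene ends meet and the oxygen goes to the substituted carbon. Two bonds form, C3-C6 and O5-C1. Then C3-N7 drops to a single bond, and C6-C1 drops to a single bond. The product is an isoxazolidine, a ring of five atoms that runs N7, C3, C6, C1, O5 and closes through the bond from O5 to N7. The ethyl group stays on N7, and the formal charges on N7 and O5 are gone. C1 bears four different groups, namely methyl, nitro, O5 and C6, and is drawn with one configuration.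

At the saddle point of this step the reacting atoms form a ring of five atoms, and the transition state is the endo one. How high does this saddle point stand?

Each number in a solvent rests on single points at the gas-phase geometries, in electronic energy at B3LYP-D3(BJ)/def2-SVP, and is set against the gas phase; the barrier is counted from the complex of the two partners; up to 0.5 kcal/mol counts as about the same. The calculation gives a barrier of 9.1 kcal/mol in the gas phase. This saddle point links the complex of the nitrone and the nitroalkene to the isoxazolidine. In acetonitrile the conductor-like model lowers the barrier by 1.2 kcal/mol and SMD lowers it by 1.8 kcal/mol. C1 keeps its methyl and nitro groups through the step. In toluene the conductor-like model lowers the barrier by 0.5 kcal/mol and SMD lowers it by 0.8 kcal/mol: the first counts as about the same as in the gas phase. In the conductor-like model the barrier comes out 0.7 kcal/mol lower in acetonitrile than in toluene. By charge is meant the IAO charge. The labelled atoms are C1 and C6 of the alkene and C3, N7 and O5 of the nitrone; at them C3-C6 and O5-C1 form, C3-N7 drops to a single bond, and C6-C1 drops to a single bond. Signs aside, the labelled atoms bear 0.27 e less charge at the transition state than at the reactant end of the path. Take 100 steps computed alike whose labelled atoms bear over 0.10 e less charge, signs aside, at the transition state: acetonitrile in the conductor-like model lowers the barrier in 31 of them, leaves it about the same in 36 and raises it in 33; this step is among the 31 with the lower barrier; in SMD acetonitrile lowers this step's barrier.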